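`CC(=O)[N-:3]/[N+:2](C)=[N:9]/C(F)F.Cl[C:4]#[CH:6]>>CC(=O)[N:3]1[N:2](C)[N:9](C(F)F)[C:4](Cl)=[CH:6]1`

`CC(=O)[N-:3]/[N+:2](C)=[N:9]/C(F)(F)F.Cl[C:4]#[CH:6]>>CC(=O)[N:3]1[N:2](C)[N:9](C(F)(F)F)[C:4](Cl)=[CH:6]1`

Each of the two reactions drawn here, read from left to right, is a 1,3-dipolar cycloaddition of an azimine to an alkyne.

The single change between the two structures is the group on N9: a difluoromethyl group in the difluoromethyl member, a trifluoromethyl group in the trifluoromethyl member. Everything else in the two drawings is the same. Each azimine is an open chain of three nitrogen atoms: N3 bears the formal negative charge and an acetyl group, the central N2 bears the formal positive charge and a methyl group, and N9 is joined to N2 by a double bond. The partner in both reactions is chloroethyne, whose triple bond C4-C6 has chlorine on C4 and hydrogen on C6. In both reactions two bonds form, N9-C4 and N3-C6, and no bond breaks as drawn. N9-N2 drops to a single bond, and C4-C6 drops to a double bond. The changed group sits directly on N9, an atom that gains a bond; the group's own carbon neither gains nor loses one. Each product is a neutral five-membered ring of three nitrogen atoms and two carbon atoms, in the order N3, N2, N9, C4, C6, and every substituent stays on the atom that carried it.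

The zero of both barriers is the separated molecules; both kinds of energy rest on the geometries computed at B3LYP-D3(BJ)/def2-SVP, and the harmonic frequencies are computed there too; no lower barrier is named where the two lie within 1.0 kcal/mol; every barrier below is computed at B3LYP-D3(BJ)/def2-SVP in the gas phase; 298.15 K and 1 atm, ideal gas, are the conditions of the free energies; from two separated molecules a barrier in free energy also counts the free motion that is lost when the two move as one at the saddle point, which the electronic energy leaves out.

The difluoromethyl member's barrier stands at 8.2 kcal/mol and the trifluoromethyl member's at 8.2 kcal/mol in electronic energy, alike to the tenth and so too close to call.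

In free energy, the difluoromethyl member has a barrier of 19.3 kcal/mol and the trifluoromethyl member one of 21.1 kcal/mol; the gap is 1.8 kcal/mol, and the lower barrier is the difluoromethyl member's.

The change from electronic energy to free energy moves the difluoromethyl member's barrier by +11.1 kcal/mol and the trifluoromethyl member's by +12.9 kcal/mol; the gap, the trifluoromethyl member's barrier less the difluoromethyl member's, goes from 0.0 kcal/mol to +1.8 kcal/mol: a move of 1.8 kcal/mol.

Over 532 counted pairs, made of 359 reactions of this class, a gap moves by 0.5 kcal/mol in the median where a barrier moves by 13.1 kcal/mol (sizes alone), and by 1.0 kcal/mol or less in eight pairs of ten; among the 355 pairs with a called gap in electronic energy the order is the same in free energy for 315, the other way round for 1 and too close to call for 39; the count holds this pair too.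

Should a further pair of this class come up, carry the gap over from electronic energy to free energy unchanged and allow 1.0 kcal/mol, which covers eight cases of ten; a single barrier is another matter: its median move, 13.1 kcal/mol, is at least twice the gap's, 0.5 kcal/mol; the 1.0 kcal/mol comes from the spread of the gaps' moves and holds nothing of the error of the harmonic treatment.

Here the gap moves by 1.8 kcal/mol and so lies beyond the 1.0 kcal/mol that eight of ten keep; in electronic energy the two are too close to call; in free energy the difluoromethyl member has the lower barrier.

How often such an estimate holds was counted on some computed cases of the class; for further cases it may hold less often.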